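The bonds to be made and broken are read off the drawn reaction, `C[Se@@:1](=[O:9])[CH2:5][CH2:8]c1ccc(OC(F)(F)F)cc1>>C[Se:1][OH:9].FC(F)(F)Oc1ccc([CH:8]=[CH2:5])cc1`. As drawn, from left to right, this step is a selenoxide syn elimination. H8-O9 forms, H8-C8 breaks, C5-Se1 breaks, C8-C5 rises to a double bond, and Se1-O9 drops to a single bond. That makes one new bond to hydrogen, two bonds lost and one carbon-carbon bond that gains double-bond character as the selenium-oxygen bond loses it, all in the same step.

The reactant is a neutral molecule with no formal charges drawn. Se1 carries three groups: a methyl group, O9 on a double bond, and the methylene carbon C5. Its configuration is drawn as defined. C5 bears two hydrogens and no further substituent, and it links Se1 to C8. C8 is a second methylene carbon. It bears H8, one other hydrogen and an aryl group, which makes it the benzylic carbon of the chain. The aryl group is a benzene ring with a trifluoromethoxy group para to the chain; that group joins the ring through oxygen and carries three fluorine atoms on its carbon. Read along the chain, O9, Se1, C5, C8 and H8 form a row of five named atoms joined by four bonds, with O9 at one end and H8 at the other. The atoms at the two ends of this row are the ones that become bonded to each other.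

Two molecules stand on the product side. One holds Se1, which keeps its methyl group and now carries two groups in all; O9 stays on Se1 as a hydroxyl oxygen bearing H8. This product is a selenenic acid. The other holds C5 and C8, joined by a double bond, and it is a styrene with the trifluoromethoxy group para to the vinyl group. In it, C5 is the terminal methylene end, and C8 bears one hydrogen and the aryl ring. The methyl group on selenium, the benzene ring and the trifluoromethoxy group appear unchanged on both sides of the reaction, and none of their bonds stands among those that change. Counted from the minimum at the reactant end of the path, the energies are electronic, at B3LYP-D3(BJ)/def2-SVP in the gas phase; how far a bond has come is measured by the share made of its change in Wiberg bond order from end to end of the path. 17.1 kcal/mol up to the saddle point, -7.5 kcal/mol from end to end of the path. The saddle point has H8-O9 at 1.28 Å (bond order 0.41), H8-C8 at 1.34 Å (bond order 0.47) and C5-Se1 at 2.37 Å (bond order 0.54). On the mean the three forming and breaking bonds have come 45% of their way at the saddle point; the 35 steps of its class computed alike show a median of 46%, eight of ten between 44% and 48%: this step lies at the lower edge of that span, within a point of its end. Halved at the median of their reaction energies, -6.7 kcal/mol, these steps show a median of 46% at the saddle points of the more downhill half and of 47% in the other half: within a point of each other: in this class the two halves do not part; this step is of the more downhill half. Three classes, computed alike and ordered by their median reaction energies, each with that median and, behind it, the median of how far the bonds have come at its saddle points: a gas-phase insertion of a singlet carbene into the O-H bond of a single alcohol molecule, 31 steps: -60.7 kcal/mol, 59%; this step's class, 35 steps: -6.7 kcal/mol, 46%; a [1,5]-sigmatropic shift of an acyl group around a cyclopentadiene ring, 97 steps: -1.7 kcal/mol, 50%. In this step's class the bonds have come within 2 points of the class's median in eight of ten or more of the steps: so much to allow for on a next step of the class.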